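`O=[N+]([O-])c1cccc([C:8]#[N+:3][S-:6])c1.CS[CH:4]=[CH2:2]>>CS[C@H:4]1[S:6][N:3]=[C:8](c2cccc([N+](=O)[O-])c2)[CH2:2]1`

`Fc1ccccc1[C:8]#[N+:3][S-:6].CS[CH:4]=[CH2:2]>>CS[C@H:4]1[S:6][N:3]=[C:8](c2ccccc2F)[CH2:2]1`

The two reactions shown share their class: either one, taken from left to right as drawn, is a 1,3-dipolar cycloaddition of a nitrile sulfide to an alkene.

One change separates the two drawings: the aryl group on C8, which is 3-nitrophenyl in the 3-nitrophenyl member and 2-fluorophenyl in the 2-fluorophenyl member. The left-hand side of each reaction has two separate molecules. One is the nitrile sulfide, an open chain of C8, N3 and S6, with the aryl group on C8, a triple bond C8-N3, a formal plus charge on N3 and a formal minus charge on S6. The other is the alkene, the same molecule in both members: C4 carries a methylthio group and a hydrogen, and C2 is the methylene end. The right-hand side of each reaction has one molecule, a five-membered ring of C4, S6, N3, C8 and C2, with no formal charges. Two bonds are new there: C8-C2 and S6-C4. No bond is gone outright. C2-C4 drops to a single bond, and C8-N3 is drawn double on the right-hand side, where the left-hand side has it triple.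

The changed group stands directly on C8 on both sides, and C8 is one of the atoms whose bonds change. In the 2-fluorophenyl member the fluorine is one ring bond from the aryl carbon attached to C8. In the 3-nitrophenyl member the nitro group is two ring bonds from that carbon.

Only the medium changes; the reaction energies stay electronic and at B3LYP-D3(BJ)/def2-SVP; for both members the reaction energy is taken between the separate, relaxed molecules of the two sides, right-hand side less left-hand side; in the solvent model no structure is relaxed again: reactants and products stand as optimised in the gas phase; a difference of 1.0 kcal/mol or less is too close to call; above that, the lower reaction energy is the more negative or less positive one. In the gas phase the 3-nitrophenyl member shows a reaction energy of -49.1 kcal/mol, the 2-fluorophenyl member one of -45.1 kcal/mol: the 3-nitrophenyl member is lower in reaction energy by 4.0 kcal/mol. In a conductor-like polarizable continuum model of acetonitrile the reaction energy of the 3-nitrophenyl member is -47.0 kcal/mol and that of the 2-fluorophenyl member -42.7 kcal/mol; the 3-nitrophenyl member's reaction energy is the lower of the two, by 4.3 kcal/mol. The difference, the 2-fluorophenyl member's reaction energy less the 3-nitrophenyl member's, is itself a reaction energy: that of a formal exchange, the 2-fluorophenyl member's reaction run forwards and the 3-nitrophenyl member's run backwards. The step from the gas phase to the conductor-like model of acetonitrile changes the reaction energy of the 3-nitrophenyl member by +2.1 kcal/mol and that of the 2-fluorophenyl member by +2.4 kcal/mol; the difference between the two changes by 0.3 kcal/mol, from +4.0 kcal/mol to +4.3 kcal/mol. From 621 reactions of this class 1,131 pairs were formed and counted: one reaction energy shifts by 2.7 kcal/mol and a pair's difference by 0.8 kcal/mol (median sizes); in eight pairs out of ten the difference changes by 1.6 kcal/mol at most; ranking is possible in the gas phase for 879 pairs: in the conductor-like model of acetonitrile the ranking comes out the same in 811, opposite in 2, too close to call in 66; this pair is part of that count. Looking ahead to the next pair of this class, estimate the difference in the conductor-like model of acetonitrile by the one in the gas phase; eight times out of ten the two lie within 1.6 kcal/mol; the lower member stays the lower in 811 of 879 pairs that can be ranked; for a single reaction energy the median shift is 2.7 kcal/mol, two times the difference's 0.8 kcal/mol or more; what is measured is the change of medium, not the error of the continuum model. Carried over unchanged, this pair's difference would be off by 0.3 kcal/mol, within the 1.6 kcal/mol allowed; the 3-nitrophenyl member stays the lower member, in the gas phase and in the conductor-like model of acetonitrile.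

How often such an estimate holds was counted on some computed cases of the class; for further cases it may hold less often.

B3LYP-D3(BJ)/def2-SVP puts the gas-phase reaction energies too high: on the same geometries ωB97M-V/def2-TZVP gives -56.3 kcal/mol for the 3-nitrophenyl member and -52.2 kcal/mol for the 2-fluorophenyl member.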